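Take the step as drawn, and read its changing bonds first: `CCn1cnnc1CNC(=O)c1[nH]c(C)c([C:4](C)=[O:2])c1C.[RuH:5]<-1<-2<-3<-4<-56(<-[cH]7[cH]1[c]2([cH]3[cH]4[c]75C(C)C)C)<-[NH:1](CC[O]6)C>>CCn1cnnc1CNC(=O)c1[nH]c(C)c([C@H:4](C)[OH:2])c1C.[Ru:5]1<-2<-3<-4<-5<-6(<-[c]7([cH]6[cH]5[c]4([cH]3[cH]27)C(C)C)C)[N:1](C)CC[O]1`. As the drawing has it, C4-H5 and O2-H1 form while Ru5-H5 and N1-H1 break. The step is the reduction of a carbonyl group by a ruthenium hydride and the amine bound beside it. On the left of the drawing, the carbonyl group is an acetyl group on a pyrrole ring, with C4 as its carbon and O2 as its oxygen. The pyrrole keeps the hydrogen on its ring nitrogen and carries a methyl group on each ring carbon beside the acetyl group. A carboxamide on the same ring leads through a methylene group to a triazole ring with an ethyl group. The neural network potential OrbMol v2 yielded both energies and geometries. What sits on the metal? At the start Ru5 carries cymene and an amino alkoxide. Cymene is the aromatic ring with a methyl and an isopropyl group, held through its ring carbons. In the other ligand, an ethylene bridge joins N1 to the oxygen, and both atoms sit on Ru5, closing a ring with the metal. N1 also carries a methyl group and H1, and H5 is the hydride on Ru5. On the right of the drawing, C4 is an alcohol carbon bearing a methyl group and the pyrrole ring.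

The drawing leaves you some questions. Do the partners stay together? The two drawn molecules lie together as one complex at the start and at the end. How does the ketone lie against the metal? In the arrangement computed, the aromatic ring on C4 points away from the ring ligand of Ru5. Do the hydride and the proton cross in step? The hydride still bridges metal and carbon at the transition state, nearer to carbon, while the proton is on the move. Take the hydride first. At the transition state C4-H5 reads 1.20 Å, and Ru5-H5 is 1.96 Å in the transition structure. Now take the proton. At the saddle point O2-H1 comes to 1.35 Å, and N1-H1 stands at 1.16 Å at the saddle point. What of the angles along each transfer? The angle Ru5-H5-C4 measures 145° at the saddle, and at the transition state the angle N1-H1-O2 comes to 166°. And the atoms that stay bonded? O2-C4 is 1.34 Å in the transition structure, and Ru5-N1 is 2.11 Å at the transition state. What about the two ends of the step? Bond lengths at the start and the end are left out, as too few were checked. Does the path hold a stop? A stop on the way, at an ion pair in which only the hydride has moved, is not ruled out by this method, and it would mean a second saddle point.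

How do the energies come out? OrbMol v2 aims to copy ωB97M-V/def2-TZVPD; a small network taught at that level on similar steps corrected the electronic energies. Electronic energies contain no zero-point energy, and a hydrogen moves in this step. Energies are gas-phase electronic energy, measured from the starting minimum. The path runs over a saddle point 18.5 kcal/mol above the start. The start is one located arrangement of the partners, in one conformer, which need not be the lowest. Where does the step finish on this scale? The end minus the start is 0.9 kcal/mol, too little to call one the lower. What of the rest of the cycle? Only this step of the cycle was computed.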